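Bonds to make and break in `Fc1cc(F)cc([C:5]2=[CH:3][CH:1]=[CH:9][C@@H:8]2[SiH3:4])c1>>Fc1cc(F)cc([C@@:5]2([SiH3:4])[CH:3]=[CH:1][CH:9]=[CH:8]2)c1`: Si4-C5 forms and Si4-C8 breaks. Those are the only two bonds made or broken outright, and both of them end on Si4, the silicon of the silyl group.

Now the reactant as drawn. The ring is a cyclopentadiene with five carbons. C8 is its one saturated carbon, and it carries the silyl group and a hydrogen. C5 is the neighbour of C8 in the ring, and it carries the difluorophenyl group and no hydrogen. Going round the other way from C5 come C3, C1 and C9, each with one hydrogen, and then C8 again. The two double bonds of the diene are C5-C3 and C1-C9, joined by the single bond C3-C1.

So the silyl group has to travel from one ring carbon to the next one, and the valences have to be settled afterwards. Take silicon off C8 and put it on C5, and C5 now has four neighbours: silicon, the aryl carbon and its two ring partners. It is the new saturated carbon and has no room left for a double bond. C8 has lost a neighbour, keeps its hydrogen, and needs a double bond. The diene therefore has to shift by one place round the ring.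

The product is again a cyclopentadiene with five ring carbons, now with aryl and silyl groups side by side on one saturated carbon. No ring bond is made or broken, the aryl group and its two fluorines stay as drawn, and both structures are neutral. Silicon keeps its three hydrogens throughout.

Question for the calculation: how high is the saddle point of this silyl shift?

No structure was relaxed in a solvent: each number there rests on single points at the gas-phase geometries and is set against the gas phase; energies are electronic, at B3LYP-D3(BJ)/def2-SVP, the barrier counted from the minimum at the reactant end of the path; 0.5 kcal/mol or less counts as about the same. The calculation gives the silyl shift from C8 to C5 a barrier of 17.2 kcal/mol in the gas phase. In the conductor-like model acetonitrile raises the barrier by 0.1 kcal/mol and toluene leaves it unchanged to the tenth of a kcal/mol: both count as about the same as in the gas phase. In SMD acetonitrile raises the barrier by 0.2 kcal/mol and toluene raises it by 0.2 kcal/mol: both count as about the same as in the gas phase. Which of the two continuum models is used, the conductor-like one or SMD, moves the barrier by no more than 0.5 kcal/mol for either solvent. The charges are IAO charges. The labelled atoms are Si4, the silicon of the silyl group, and the five ring carbons C5, C3, C1, C9 and C8, where Si4-C5 forms, Si4-C8 breaks, C8-C9 rises to a double bond, C3-C1 rises to a double bond, C5-C3 drops to a single bond and C1-C9 drops to a single bond. At the transition state the labelled atoms bear about as much charge, signs aside, as at the reactant end of the path. In every 100 steps computed alike whose labelled atoms bear about as much charge, signs aside, at the transition state, acetonitrile in the conductor-like model lowers the barrier in 48, raises it in 17 and leaves it about the same in 35: this step belongs to the 35 with about the same barrier; in SMD acetonitrile leaves this step's barrier about the same.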